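How far along its path does the saddle point of this step lie, and where does it stand among the steps of its class?

In `[CH:3]#[N+:4][S-:2].FC(F)(F)Oc1ccc([C:9]#[N:8])cc1>>FC(F)(F)Oc1ccc(-[c:9]2[s:2][n:4][cH:3][n:8]2)cc1`, C3 of the first reactant bears one hydrogen and has N4 as its one other neighbour. N4 stands between C3 and S2 and carries the formal positive charge. S2 is the terminal atom of the chain, carries the formal negative charge and bears no other group. In the second reactant, N8 is the terminal atom of a cyano group and bears no substituent. C9, the carbon of that cyano group, is joined to a benzene ring. On the ring position opposite C9 stands a trifluoromethoxy group, bound through its oxygen. As drawn, from left to right, this step is a 1,3-dipolar cycloaddition of a nitrile sulfide to a nitrile.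

The first reactant brings the three-atom chain of C3, N4 and S2, and the second brings the two atoms C9 and N8. Each new bond links an end of the chain to an end of the cyano group. Two bonds form: C3-N8 joins the carbon that bears the hydrogen to the cyano nitrogen, and S2-C9 joins the terminal sulfur to the cyano carbon. No bond breaks as drawn. C3-N4 is drawn as a triple bond in the first reactant and N8-C9 as a triple bond in the second. In the product, each stands as a bond of the new ring, with its two atoms still joined. S2 stays bonded to N4. The hydrogen stays on C3 and the aryl group stays on C9, so C3 now lies between N4 and N8, and C9 lies between N8 and S2. The product holds a five-membered ring of two carbons, two nitrogens and one sulfur, linked to the benzene ring by a single bond. The formal charges of the first reactant are gone in the product, which is drawn neutral. The trifluoromethoxy group takes no part in the bond changes and stands opposite the new ring.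

Counted from the complex of the two partners, the energies are electronic, at B3LYP-D3(BJ)/def2-SVP in the gas phase; how far a bond has come is measured by the share made of its change in Wiberg bond order from end to end of the path. This step's barrier is 13.0 kcal/mol and its reaction energy -48.5 kcal/mol. At the saddle point C3-N8 measures 2.04 Å (bond order 0.31) and S2-C9 measures 2.78 Å (bond order 0.21). At the saddle point the two forming bonds have come 21% of their way on the mean; its class, 55 steps computed alike, has a median of 20%, with eight of ten from 17% to 22%: this step lies at the upper edge of that span, within a point of its end. Up to a reaction energy of -51.7 kcal/mol, their median, these steps make up the more downhill half, with saddle points at a median of 18%; the other half at 21%: in this class the bonds have come less far at the saddle points of the more downhill steps; this step is of the less downhill half. Three classes computed alike, in the order of their median reaction energies, each with that median and with the median of how far the bonds have come at its saddle points: this step's own class, 55 steps: -51.7 kcal/mol, 20%; 44 steps of the kind an uncatalysed four-centre hydrosilylation of an imine: -28.9 kcal/mol, 46%; 136 steps of the kind a 1,3-shift of a silyl group from carbon to oxygen: -7.9 kcal/mol, 54%. Within 3 points of the median of this step's class: there lie eight of ten or more of its steps, and so much a next step of the class has to allow for; less far the more downhill that next step is.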